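`CCOC(=O)[C:4]1=[CH:1][C:6](=O)[C@@H:7]1[Si](C)(C)C>>CCOC(=O)/[C:4]([CH:1]=[C:6]=O)=[CH:7]\[Si](C)(C)C`

`COC[C:4]1=[CH:1][C:6](=O)[C@@H:7]1[Si](C)(C)C>>COC/[C:4]([CH:1]=[C:6]=O)=[CH:7]\[Si](C)(C)C`

Read from left to right, both reactions drawn here are of one class: each is an electrocyclic ring opening of a cyclobutenone to a vinylketene.

Both reactions share one core and one set of bond changes. Each reactant is a cyclobutenone, with a four-membered carbon ring. Its ring atoms run in the sequence C4, C1, C6, C7: C4 and C1 carry the ring double bond, C1 bears a hydrogen, C6 is the ketone carbon with its oxygen, and C7 bears a hydrogen and the trimethylsilyl group. C6-C7 breaks and the ring opens; no new connection between atoms forms. As drawn, C1-C4 drops to a single bond, while C6-C1 and C4-C7 each rise to a double bond. The one group that is changed stands on C4: the ethoxycarbonyl member has an ethoxycarbonyl group there, joined through its carbonyl carbon, and the methoxymethyl member has a methoxymethyl group, joined through its methylene carbon. C4 keeps all its neighbours and lies next to C7, one end of the bond that breaks. Each product is an open-chain vinylketene: C6 holds the oxygen at the ketene end, C7 carries the trimethylsilyl group at the alkene end, and the varied group remains on C4.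

The zero of both barriers is the reactant at its lowest located minimum; no lower barrier is named where the two lie within 1.0 kcal/mol; the geometries come from the gas phase for both media; the kind of energy and the level stay the same throughout: electronic energy, at B3LYP-D3(BJ)/def2-SVP.

In the gas phase one finds a barrier of 24.2 kcal/mol for the ethoxycarbonyl member and of 26.0 kcal/mol for the methoxymethyl member: the ethoxycarbonyl member has the lower barrier, by 1.8 kcal/mol.

For the ethoxycarbonyl member the barrier in a conductor-like polarizable continuum model of acetonitrile is 25.6 kcal/mol, for the methoxymethyl member it is 27.6 kcal/mol; the gap is 2.0 kcal/mol, and the lower barrier is the ethoxycarbonyl member's.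

The barriers move by +1.4 kcal/mol for the ethoxycarbonyl member and by +1.6 kcal/mol for the methoxymethyl member between the gas phase and the conductor-like model of acetonitrile; with its sign, as the methoxymethyl member's barrier less the ethoxycarbonyl member's, the gap reads +1.8 kcal/mol and then +2.0 kcal/mol: a move of 0.2 kcal/mol.

Across 350 counted pairs of 307 reactions in this class, a gap moves by 0.4 kcal/mol in the median where a barrier moves by 1.4 kcal/mol (sizes alone), and by 0.7 kcal/mol or less in eight pairs of ten; the order that is called in the gas phase, in 237 pairs, stands in the conductor-like model of acetonitrile in 213, is turned round in none and is too close to call in 24; this pair is one of those counted.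

Should a further pair of this class come up, carry the gap over from the gas phase to the conductor-like model of acetonitrile unchanged and allow 0.7 kcal/mol, which covers eight cases of ten; against a gap's 0.4 kcal/mol, a barrier's own median move is 1.4 kcal/mol: twice as much or more; these numbers leave aside how near the continuum model comes to the truth.

With 0.2 kcal/mol, the move of this pair's gap lies within the allowance of 0.7 kcal/mol; the ethoxycarbonyl member has the lower barrier in the gas phase and in the conductor-like model of acetonitrile alike: the order holds.

How often such an estimate holds was counted on some computed cases of the class; for further cases it may hold less often.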